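Start at the reactant end of the path, before any bond has started to change. One open chain of carbon atoms runs from a ketene unit to a methylene end, and the whole step as drawn is `FC(F)(F)[C:5](/[CH:8]=[CH:9]\[CH:7]=[CH2:6])=[C:10]=[O:1]>>FC(F)(F)[C:5]1=[CH:8][CH:9]=[CH:7][CH2:6][C:10]1=[O:1]`.

As drawn, from left to right, this step is a six-electron ring closure of a dienylketene to a cyclohexa-2,4-dienone.

What is the starting molecule made of? Reading along the chain from the oxygen, O1 is double-bonded to C10, C10 is double-bonded to C5, and C5 is singly bonded to C8. Then come the double bond C8-C9, the single bond C9-C7 and the double bond C7-C6. C10 and C6 are the two ends of this stretch of six carbon atoms, and in the reactant they are unbonded. The double bond C8-C9 is drawn cis, with C5 and C7 on the same side of it.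

Which bond is new? C10-C6 forms, joining the central carbon of the ketene unit to the methylene end. It is the one new connection between atoms in this step. Every atom keeps all its neighbours, and C10 and C6 each gain one.

What happens to the remaining bonds along the chain? C5-C8 rises to a double bond, and C9-C7 rises to a double bond. C10-C5 drops to a single bond, C8-C9 drops to a single bond, and C7-C6 drops to a single bond. C10-O1 is drawn double on both sides of the arrow. Four double bonds are drawn in the reactant and three in the product.

What does the step bear at the reacting atoms? C10 carries O1 and C5, and it has no hydrogen. C6 carries two hydrogens on both sides of the arrow. Next to C10, the atom C5 bears the trifluoromethyl group, the one substituent on the chain. Next to C6, the atom C7 carries one hydrogen, and C8 and C9 carry one hydrogen each.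

What stands at the product end? The drawn product is a cyclic ketone with a ring of six atoms: C10, C5, C8, C9, C7 and C6. Its carbonyl carbon C10 lies between the ring methylene C6 and C5, and the trifluoromethyl group stays on C5, now an atom of the ring double bond C5-C8.

At B3LYP-D3(BJ)/def2-SVP in the gas phase: electronic energies, counted from the minimum at the reactant end of the path; a bond's progress is the share made of its change in Wiberg bond order between the path's two ends. 6.7 kcal/mol up to the saddle point, -30.5 kcal/mol from end to end of the path. At the saddle point C10-C6 measures 2.22 Å (bond order 0.28). There the forming bond has come 27% of its way; in its class, 94 steps computed alike, the median is 28% and eight of ten lie between 25% and 29%: this step lies inside that span. Halved at the median of their reaction energies, -28.2 kcal/mol, these steps show a median of 27% at the saddle points of the more downhill half and of 28% in the other half: within a point of each other: in this class the two halves do not part; this step is of the more downhill half. Beside two other classes computed alike, from the most downhill on, each with its median reaction energy and the median of how far the bonds have come at its saddle points: an epoxidation of an alkene by a peracid (the Prilezhaev reaction), 120 steps: -52.6 kcal/mol, 28%; this step's class, 94 steps: -28.2 kcal/mol, 28%; a Cope rearrangement, 509 steps: -2.0 kcal/mol, 49%. A next step of this step's class has 3 points to allow for around the class's median: eight of ten or more of its steps keep within that.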